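The bonds to be made and broken are read from the labelled reaction: `C[C:5]1(C)[C:4](=O)[O:3][C@H:6]1c1ccccc1Cl>>C[C:5](C)=[C:4]=O.Clc1ccccc1[CH:6]=[O:3]`. The step drawn here, read from left to right, is a [2+2] cycloreversion of a beta-lactone to a ketene and a carbonyl compound. The four-membered ring of the reactant runs from C4 through O3, C6 and C5 back to C4. C4 is the carbonyl carbon of the lactone: it bears a double-bonded exocyclic oxygen, which carries no label, and it is singly bonded to the ring oxygen O3 and to C5. C5 is a quaternary carbon with two methyl groups beside its two ring bonds. C6 carries one hydrogen and an ortho-chlorophenyl group, with the chlorine on the aromatic carbon next to the one joined to C6; C6 is the one stereocentre of the reactant as drawn. O3 links C4 to C6. Two ring bonds on opposite sides of the ring are the ones to go. C5-C6 breaks, the link between the quaternary carbon and the benzylic carbon. O3-C4 breaks as well, the link between the ring oxygen and the carbonyl carbon. The other two ring bonds keep their atoms: C5-C4 rises to a double bond, and C6-O3 rises to a double bond. No new bond joins two atoms that were unbonded in the reactant. The ring is gone and two molecules stand in its place. In the ketene `C[C:5](C)=[C:4]=O`, C4 bears two double bonds, one to C5 and one to its oxygen, and C5 bears the two methyl groups. In the aldehyde `[O:3]=[CH:6]c1ccccc1Cl`, C6 bears its hydrogen, the aromatic ring with its chlorine, and a double bond to O3, and the stereocentre at C6 is lost. Counted from the reactant at its lowest located minimum; in this class one molecule passes through the saddle point; all at B3LYP-D3(BJ)/def2-SVP, geometries and harmonic frequencies too, as an ideal gas at 298.15 K and 1 atm. A Gibbs free energy of activation adds to the electronic barrier the changes in zero-point energy, thermal enthalpy and, times minus the temperature, entropy. A correction of -3.8 kcal/mol leads from 53.4 kcal/mol in electronic energy to 49.6 kcal/mol in free energy. By itself the entropy term is -1.1 kcal/mol: on one molecule's way to the saddle point, translation and nearly all rotation stay as they were. In the 166 reactions counted for this class the median correction is -3.4 kcal/mol, four in five from -4.2 kcal/mol to -2.7 kcal/mol; here it lies inside that range. A margin of 0.8 kcal/mol around the electronic barrier less 3.4 kcal/mol took in at least four in five of these reactions: keep it for a further reaction. What the median correction gives here, 50.0 kcal/mol, misses the computed 49.6 kcal/mol by 0.4 kcal/mol: inside the margin.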